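`[CH3:8][OH:5].CC(C)C[C:3](C(F)(F)F)=[O:9]`

C8 in `[CH3:8][OH:5]` carries the hydroxyl group O5-H5 and the hydrogen H8. The carbonyl carbon C3 in `CC(C)C[C:3](C(F)(F)F)=[O:9]` carries a trifluoromethyl group and an isobutyl chain, and its oxygen is O9. The step as drawn is `[CH3:8][OH:5].CC(C)C[C:3](C(F)(F)F)=[O:9]>>[CH2:8]=[O:5].CC(C)C[C@@H:3](C(F)(F)F)[OH:9]`.

As drawn, from left to right, this step is an uncatalysed transfer of two hydrogens from an alcohol to a carbonyl group.

Which bonds change? H8-C8 and O5-H5 break; H8-C3 and H5-O9 form. C8-O5 rises to a double bond, and C3-O9 drops to a single bond.

What should the climb cost? The forecaster reasoned that a neutral transfer with no metal or acid to assist should be intrinsically demanding. It reasoned that the hydride would have to move between two carbons while the carbonyl would lose its double-bond character. The forecaster expected no stabilisation of charge to help. The forecaster thought that the trifluoromethyl group would ease this demand somewhat and that the step would stay hard.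

And what should the balance of the two ends be? The forecaster argued that reducing this ketone should be clearly exothermic because the trifluoromethyl group would destabilise the carbonyl. It expected the oxidation of methanol to formaldehyde to be uphill because formaldehyde would be the least stabilised carbonyl. It judged that the reduction should outweigh the oxidation and that the step should end downhill overall.

How high is the barrier? Energies are given in electronic energy at ωB97M-V/def2-TZVP//B3LYP-D3(BJ)/def2-SVP in the gas phase, unless something else is named, and a barrier is counted from the separated molecules. The calculation finds a barrier in electronic energy above the separated molecules at ωB97M-V/def2-TZVP//B3LYP-D3(BJ)/def2-SVP in the gas phase that comes to 29.7 kcal/mol. The blind forecast of 40.0 kcal/mol for the barrier in electronic energy above the separated molecules at ωB97M-V/def2-TZVP//B3LYP-D3(BJ)/def2-SVP in the gas phase lies 10.3 kcal/mol over the calculated value.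

What does the method do to that number? Keeping the structures of the saddle point and of the minima on both sides as B3LYP-D3(BJ)/def2-SVP gave them, the barrier in electronic energy above the separated molecules in the gas phase is 19.9 kcal/mol at B3LYP-D3(BJ)/def2-SVP, 28.5 kcal/mol at B3LYP/6-31G(d), 26.5 kcal/mol at B3LYP-D3(BJ)/def2-TZVP, 28.2 kcal/mol at M06-2X/6-311+G(d,p) and 29.7 kcal/mol at ωB97M-V/def2-TZVP. Starting from the level of the geometry, in electronic energy in the gas phase, the change from B3LYP-D3(BJ)/def2-SVP to B3LYP/6-31G(d)//B3LYP-D3(BJ)/def2-SVP raises the barrier, counted from the separated molecules, by 8.6 kcal/mol. Next in the row, in electronic energy in the gas phase, the change from B3LYP-D3(BJ)/def2-SVP to B3LYP-D3(BJ)/def2-TZVP//B3LYP-D3(BJ)/def2-SVP raises the barrier, counted from the separated molecules, by 6.6 kcal/mol. For the third comparison, in electronic energy in the gas phase, the change from B3LYP-D3(BJ)/def2-SVP to M06-2X/6-311+G(d,p)//B3LYP-D3(BJ)/def2-SVP raises the barrier, counted from the separated molecules, by 8.3 kcal/mol.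

What does a surrounding continuum do? Going from the gas phase to a conductor-like polarizable continuum model of acetonitrile at B3LYP-D3(BJ)/def2-SVP, in electronic energy, raises the barrier, counted from the separated molecules, by 2.2 kcal/mol, and going from the gas phase to the SMD (solvation model based on density) continuum model of acetonitrile at B3LYP-D3(BJ)/def2-SVP, in electronic energy, raises the barrier, counted from the separated molecules, by 1.1 kcal/mol. Going from the gas phase to a conductor-like polarizable continuum model of toluene at B3LYP-D3(BJ)/def2-SVP, in electronic energy, raises the barrier, counted from the separated molecules, by 1.3 kcal/mol, and going from the gas phase to the SMD (solvation model based on density) continuum model of toluene at B3LYP-D3(BJ)/def2-SVP, in electronic energy, moves the barrier, counted from the separated molecules, by 0.8 kcal/mol, which counts as about the same.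

Where does the step lead? The path ends on a reaction energy in electronic energy between the minima at the two ends of the path at ωB97M-V/def2-TZVP//B3LYP-D3(BJ)/def2-SVP in the gas phase that comes to 1.1 kcal/mol. The same path carries a reaction energy in electronic energy between the minima at the two ends of the path at B3LYP-D3(BJ)/def2-SVP in the gas phase that comes to 1.7 kcal/mol. The step also shows a reaction energy in electronic energy between the separate, relaxed molecules of the two sides at ωB97M-V/def2-TZVP//B3LYP-D3(BJ)/def2-SVP in the gas phase that comes to 0.7 kcal/mol. The blind forecast of -6.0 kcal/mol for the reaction energy in electronic energy between the separate, relaxed molecules of the two sides at ωB97M-V/def2-TZVP//B3LYP-D3(BJ)/def2-SVP in the gas phase lies 6.7 kcal/mol under the calculated value.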